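`Fc1c(F)c(F)c([C:9]#[CH:1])c(F)c1F.C[S:2][OH:4]>>C[S@:2]([C:9](c1c(F)c(F)c(F)c(F)c1F)=[CH2:1])=[O:4]`

`FC(F)(F)[C:9]#[CH:1].C[S:2][OH:4]>>C[S@@:2]([C:9](C(F)(F)F)=[CH2:1])=[O:4]`

One class holds both reactions shown: taken from left to right as drawn, either one is a syn addition of a sulfenic acid to an alkyne over five centres, giving the vinyl sulfoxide.

One group is swapped, the one on C9. In the pentafluorophenyl member it is a six-membered carbon ring whose five remaining positions each bear a fluorine; in the trifluoromethyl member it is a single carbon bearing three fluorines. On the left-hand side of each reaction stand two separate molecules. One is a terminal alkyne: C9 carries the changed group and is triply bonded to C1, and C1 has one hydrogen. The other, the same in both members, is the sulfenic acid: S2 bears a methyl group and O4, and O4 bears H4. On the right-hand side stands one molecule, the vinyl sulfoxide. Two bonds are new there, C1-H4 and C9-S2, and O4-H4 is gone. C1 is now a methylene end, double-bonded to C9 where the left-hand side has a triple bond. The sulfur-oxygen bond is drawn double on the right-hand side and single on the left. The changed group sits directly on C9 on both sides, on an atom whose bonds change and next to C1. On the right-hand side it stands on the same carbon as S2.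

A reaction energy is, for both members, the difference between the separate, relaxed molecules of the two sides, left-hand side subtracted from right-hand side; structures are not part of the comparison: reactants and products are those of B3LYP-D3(BJ)/def2-SVP, and so are the harmonic frequencies; the level B3LYP-D3(BJ)/def2-SVP and the gas phase are common to the four reaction energies; lower means further towards the negative; at 1.0 kcal/mol or less apart, two reaction energies are too close to call; zero-point correction means adding, for each molecule, the energy that its harmonic vibrations keep at absolute zero.

The pentafluorophenyl member has a reaction energy of -26.1 kcal/mol in electronic energy, the trifluoromethyl member one of -32.0 kcal/mol; the trifluoromethyl member's reaction energy is the lower of the two, by 5.9 kcal/mol.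

Taken in the zero-point-corrected energy, the reaction energy is -23.6 kcal/mol in the pentafluorophenyl member's case and -29.3 kcal/mol in the trifluoromethyl member's; the two differ by 5.7 kcal/mol, with the trifluoromethyl member the lower.

The difference, the trifluoromethyl member's reaction energy less the pentafluorophenyl member's, is what a formal exchange would cost or give: the trifluoromethyl member's reaction forwards together with the pentafluorophenyl member's backwards.

Between electronic energy and the zero-point-corrected energy the shifts in reaction energy are +2.5 kcal/mol for the pentafluorophenyl member, +2.7 kcal/mol for the trifluoromethyl member; with its sign, the difference is -5.9 kcal/mol before and -5.7 kcal/mol after the change, 0.2 kcal/mol apart.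

For this class the count runs over 279 pairs, which draw on 200 reactions: the median shift of a reaction energy is 2.9 kcal/mol in size, the median change of a difference 0.1 kcal/mol; eight in ten differences change by 0.2 kcal/mol or less; of 191 pairs with a lower member in electronic energy, that member is still the lower in the zero-point-corrected energy in 188, the other one in none, and the call is too close in 3; this pair was itself counted for the class.

On a further pair from this class, the difference in electronic energy is kept as the estimate in the zero-point-corrected energy, with 0.2 kcal/mol either way covering eight cases out of ten; in 188 of the 191 ranked pairs the lower member stays the same; single reaction energies are shifted at least twice as much, 2.9 kcal/mol against 0.1 kcal/mol in the median; what is measured is the change of the kind of energy, not the error of the harmonic treatment.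

Carried over unchanged, this pair's difference would be off by 0.2 kcal/mol, within the 0.2 kcal/mol allowed; and the trifluoromethyl member keeps the lower reaction energy from electronic energy to the zero-point-corrected energy.

How often such an estimate holds was counted on some computed cases of the class; for further cases it may hold less often.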